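Let us go through this one together, and you start from the drawing: `CC(C)/[CH:8]=[S+:4]/[O-:3].COC(OC)[C:1]#[CH:9]>>COC(OC)[C:1]1=[CH:9][C@H:8](C(C)C)[S:4][O:3]1`. What sits on the reacting atoms? C8 carries an isopropyl group and one hydrogen and is double-bonded to S4, which has a formal positive charge. S4 in turn holds O3, which has a formal negative charge. In the other molecule, C9 carries a hydrogen, while C1 carries a carbon bearing two methoxy groups.

The step drawn here, read from left to right, is a 1,3-dipolar cycloaddition of a sulfine (a thiocarbonyl oxide) to an alkyne.

Which bonds change? Two bonds form, C8-C9 and O3-C1. C8-S4 drops to a single bond, and C9-C1 drops to a double bond. At the saddle point the reacting atoms form a ring of five atoms.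

Where were the structures found? The saddle point and the minima on both sides were optimised at B3LYP-D3(BJ)/def2-SVP in the gas phase, and every other level you meet today is a single point on those geometries. How high is the barrier, and how far does its number differ from level to level?

What follows is electronic energy at B3LYP-D3(BJ)/def2-SVP in the gas phase wherever nothing else is named, with each barrier counted from the separated molecules.

Take the shifts one functional after another, and one basis set after another within each. In electronic energy in the gas phase, the change from B3LYP-D3(BJ)/def2-SVP to B3LYP/6-31G(d)//B3LYP-D3(BJ)/def2-SVP raises the barrier, counted from the separated molecules, by 8.0 kcal/mol. Keep that functional and take the other basis set: in electronic energy in the gas phase, the change from B3LYP-D3(BJ)/def2-SVP to B3LYP/def2-SVP//B3LYP-D3(BJ)/def2-SVP raises the barrier, counted from the separated molecules, by 7.9 kcal/mol. Back on the geometry's own functional, with the other basis set, in electronic energy in the gas phase, the change from B3LYP-D3(BJ)/def2-SVP to B3LYP-D3(BJ)/6-31G(d)//B3LYP-D3(BJ)/def2-SVP moves the barrier, counted from the separated molecules, by 0.1 kcal/mol, which counts as about the same. Two further functionals remain, each with its own basis set. In electronic energy in the gas phase, the change from B3LYP-D3(BJ)/def2-SVP to ωB97M-V/def2-TZVP//B3LYP-D3(BJ)/def2-SVP raises the barrier, counted from the separated molecules, by 10.2 kcal/mol. Then the other one: in electronic energy in the gas phase, the change from B3LYP-D3(BJ)/def2-SVP to ωB97X-D/6-311+G(d,p)//B3LYP-D3(BJ)/def2-SVP raises the barrier, counted from the separated molecules, by 8.1 kcal/mol.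

That covers the shifts. How high, then, is the barrier itself at each level? Keeping the structures of the saddle point and of the minima on both sides as B3LYP-D3(BJ)/def2-SVP gave them, the barrier in electronic energy above the separated molecules in the gas phase is 10.1 kcal/mol at B3LYP-D3(BJ)/def2-SVP, 18.1 kcal/mol at B3LYP/6-31G(d), 18.0 kcal/mol at B3LYP/def2-SVP, 10.2 kcal/mol at B3LYP-D3(BJ)/6-31G(d), 20.3 kcal/mol at ωB97M-V/def2-TZVP and 18.2 kcal/mol at ωB97X-D/6-311+G(d,p).

Now look at the two ends of the step. What energy separates them? Start at the geometry's own level, where you find a reaction energy in electronic energy between the separate, relaxed molecules of the two sides at B3LYP-D3(BJ)/def2-SVP in the gas phase that comes to -70.7 kcal/mol. Then take the levels in the same order as before. Next stands a reaction energy in electronic energy between the separate, relaxed molecules of the two sides at B3LYP/6-31G(d)//B3LYP-D3(BJ)/def2-SVP in the gas phase that comes to -59.4 kcal/mol. After it you have a reaction energy in electronic energy between the separate, relaxed molecules of the two sides at B3LYP/def2-SVP//B3LYP-D3(BJ)/def2-SVP in the gas phase that comes to -61.7 kcal/mol. Then comes a reaction energy in electronic energy between the separate, relaxed molecules of the two sides at B3LYP-D3(BJ)/6-31G(d)//B3LYP-D3(BJ)/def2-SVP in the gas phase that comes to -68.3 kcal/mol. The two further functionals give a reaction energy in electronic energy between the separate, relaxed molecules of the two sides at ωB97M-V/def2-TZVP//B3LYP-D3(BJ)/def2-SVP in the gas phase that comes to -57.2 kcal/mol and a reaction energy in electronic energy between the separate, relaxed molecules of the two sides at ωB97X-D/6-311+G(d,p)//B3LYP-D3(BJ)/def2-SVP in the gas phase that comes to -64.7 kcal/mol.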